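The reaction as drawn is `C/[N+:2]([CH2-:1])=[CH:6]/[C:8](C)=O.CO[CH:9]=[CH2:5]>>CO[C@H:9]1[CH2:1][N:2](C)[C@H:6]([C:8](C)=O)[CH2:5]1`. On one side, N2 carries a methyl group and a formal positive charge. It is bound to C1, a methylene end with a formal negative charge, and double-bonded to C6, which bears an acetyl group through C8. On the other side, C9 bears a methoxy group and C5 is a bare methylene end.

What happens to these atoms? As drawn, from left to right, this step is a 1,3-dipolar cycloaddition of an azomethine ylide to an alkene. C6-C5 and C1-C9 are the new bonds, and C5-C9 and N2-C6 each drop to a single bond. The product holds a five-membered ring with one nitrogen. The transition state in the calculation is endo, with the acetyl carbonyl group s-cis to the N2-C6 double bond.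

What might one guess from the structures alone? The forecaster reasoned that the dipole would be reactive and that the vinyl ether would be only moderately activated. The forecaster thought both partners somewhat electron-rich despite the acetyl group. The forecaster concluded that the barrier should stand above those of well-matched pairs. For the whole step, the forecaster pictured two pi bonds turning into two sigma bonds in a ring that should close at small cost. The forecaster assumed that the ylide would give up stabilisation, including its conjugation with the acetyl group. The step was still expected to run downhill.

How high is the barrier? The level is ωB97M-V/def2-TZVP//B3LYP-D3(BJ)/def2-SVP in the gas phase, the energies are given in electronic energy and a barrier is counted from the separated molecules, unless something else is named. The calculation finds a 10.2 kcal/mol barrier in electronic energy above the separated molecules at ωB97M-V/def2-TZVP//B3LYP-D3(BJ)/def2-SVP in the gas phase. The blind forecast of 14.0 kcal/mol for the barrier in electronic energy above the separated molecules at ωB97M-V/def2-TZVP//B3LYP-D3(BJ)/def2-SVP in the gas phase turned out 3.8 kcal/mol too high.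

Where does the count start? The partners can also meet in a complex, a minimum of its own. The same saddle point stands at a 13.2 kcal/mol barrier in electronic energy above the complex of the two partners at ωB97M-V/def2-TZVP//B3LYP-D3(BJ)/def2-SVP in the gas phase.

How far apart do the two zeros lie? Counted from the complex of the two partners the barrier in electronic energy at B3LYP-D3(BJ)/def2-SVP in the gas phase is 4.8 kcal/mol higher than counted from the separated molecules. The depth of the complex is no sharp number here: in a double-zeta basis close partners borrow each other's basis functions, and that lowers both the complex and the transition state by a few kcal/mol against the separated molecules.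

What do other methods make of the same structures? One set of structures, the saddle point and the minima on both sides as optimised at B3LYP-D3(BJ)/def2-SVP, gives a barrier in electronic energy above the separated molecules in the gas phase of 6.1 kcal/mol at B3LYP-D3(BJ)/def2-SVP, 14.2 kcal/mol at B3LYP/6-31G(d), 5.4 kcal/mol at B3LYP-D3(BJ)/6-31G(d), 10.1 kcal/mol at ωB97X-D/6-311+G(d,p) and 10.2 kcal/mol at ωB97M-V/def2-TZVP. Each shift can be read on its own. Set against B3LYP-D3(BJ)/def2-SVP, B3LYP/6-31G(d)//B3LYP-D3(BJ)/def2-SVP raises the barrier, counted from the separated molecules, by 8.1 kcal/mol; both barriers are in electronic energy in the gas phase. Likewise, set against B3LYP-D3(BJ)/def2-SVP, B3LYP-D3(BJ)/6-31G(d)//B3LYP-D3(BJ)/def2-SVP moves the barrier, counted from the separated molecules, by 0.7 kcal/mol: the two values count as about the same; both barriers are in electronic energy in the gas phase. Finally, set against B3LYP-D3(BJ)/def2-SVP, ωB97X-D/6-311+G(d,p)//B3LYP-D3(BJ)/def2-SVP raises the barrier, counted from the separated molecules, by 4.0 kcal/mol; both barriers are in electronic energy in the gas phase.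

What does a surrounding medium do? Going from the gas phase to a conductor-like polarizable continuum model of acetonitrile at B3LYP-D3(BJ)/def2-SVP, in electronic energy, raises the barrier, counted from the separated molecules, by 3.0 kcal/mol, and going from the gas phase to the SMD (solvation model based on density) continuum model of acetonitrile at B3LYP-D3(BJ)/def2-SVP, in electronic energy, raises the barrier, counted from the separated molecules, by 2.5 kcal/mol. Going from the gas phase to a conductor-like polarizable continuum model of toluene at B3LYP-D3(BJ)/def2-SVP, in electronic energy, raises the barrier, counted from the separated molecules, by 1.7 kcal/mol, and going from the gas phase to the SMD (solvation model based on density) continuum model of toluene at B3LYP-D3(BJ)/def2-SVP, in electronic energy, raises the barrier, counted from the separated molecules, by 1.4 kcal/mol.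

Where does the step lead? The path ends with a -45.6 kcal/mol reaction energy in electronic energy between the minima at the two ends of the path at ωB97M-V/def2-TZVP//B3LYP-D3(BJ)/def2-SVP in the gas phase. It also carries a -37.4 kcal/mol reaction energy in electronic energy between the minima at the two ends of the path at B3LYP-D3(BJ)/def2-SVP in the gas phase. The two sides show a -51.6 kcal/mol reaction energy in electronic energy between the separate, relaxed molecules of the two sides at ωB97M-V/def2-TZVP//B3LYP-D3(BJ)/def2-SVP in the gas phase. The blind forecast of -36.0 kcal/mol for the reaction energy in electronic energy between the separate, relaxed molecules of the two sides at ωB97M-V/def2-TZVP//B3LYP-D3(BJ)/def2-SVP in the gas phase turned out 15.6 kcal/mol too high.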